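`[CuH:3]<-1<-2(<-[P:4](CC[P]2(C(C)C)C(C)C)(C(C)C)C(C)C)<-[CH2:2]=[CH:5]1[C@](CCC=C(C)C)(CBr)Cl`

The organic partner is an alkene held side-on on Cu3 through C2 and C5, as the step shows: `[CuH:3]<-1<-2(<-[P:4](CC[P]2(C(C)C)C(C)C)(C(C)C)C(C)C)<-[CH2:2]=[CH:5]1[C@](CCC=C(C)C)(CBr)Cl>>[Cu:3]<-1([C@@H:5]([C@](CCC=C(C)C)(CBr)Cl)[CH3:2])<-[P:4](C(C)C)(C(C)C)CC[P]1(C(C)C)C(C)C`. C2 is the terminal carbon of this alkene, and it carries hydrogens alone. C5 carries a quaternary stereocentre, which bears chlorine, a bromomethyl group and a chain ending in a dimethylvinyl group. In the starting complex Cu3 carries bis(diisopropylphosphino)ethane, a chelate with isopropyl groups on each phosphorus, of which P4 is labelled, and H3 sits on the same metal. As drawn, the step is an insertion of an alkene into a copper-hydrogen bond that leaves copper on the inner carbon. In the drawing C2-H3 forms while Cu3-H3 and Cu3-C2 break. The source of structures and energies is a neural network potential, OrbMol v2; OrbMol v2 aims to copy ωB97M-V/def2-TZVPD, and a small network trained at this level on like steps corrected both geometries and energies. The atoms in motion are H3, C2 and Cu3, and C5 stays attached to the metal throughout the drawing, where it ends as the carbon bonded to Cu3 and to a new methyl group. Which other orientation of the alkene is open to the metal? The direction of addition was set by the drawing and not found by the calculation, and the direction with Cu3 on C2 is not told here. Does the hydride reach the alkene ahead of the bromomethyl group or the chlorine? Whether the hydride would take another group of the molecule first was not examined. Which spin state applies along the path? All three points were computed with paired spins, as a singlet. How much have the bonds to the metal changed by the saddle point? Cu3-H3 goes from 1.59 Å before the step to 1.60 Å in the transition structure, and Cu3-C2 moves from 2.09 Å before the step to 2.10 Å in the transition structure and to 2.94 Å after the step. How far does H3 stand from C2 at that point? C2-H3 moves from 1.77 Å at the saddle point to 1.09 Å after the step. What happens to the alkene carbons along the path? C5-C2 is 1.37 Å before the step, 1.41 Å at the transition state and 1.53 Å after the step. Which contacts hold the metal in the alkyl product? Cu3-C5 is 2.02 Å after the step, and Cu3-P4 goes from 2.31 Å in the transition structure to 2.30 Å after the step. How do the three points compare in energy? Gas-phase electronic energy is meant, counted from the starting form. The step carries a 4.4 kcal/mol barrier. One initial conformer lies behind the barrier. The second minimum sits 25.0 kcal/mol below the first. Zero-point energy is missing from the electronic energies, while a hydrogen moves in this step. The remaining steps of the cycle were not computed.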